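Notes to self on the azide plus enol ether cycloaddition. The forecaster saw the two drawn molecules, the product, the list of bonds that change, and the level and medium asked for. It saw no computed energy, length or bond order. For the naming, partner A is `N#CC[N:4]=[N+:8]=[N-:6]`, which bears N4, N6 and N8, and partner B is `[CH2:7]=[CH:1]OC`, which bears C1 and C7. The whole reaction with its labels is `N#CC[N:4]=[N+:8]=[N-:6].CO[CH:1]=[CH2:7]>>CO[C@@H:1]1[N:6]=[N:8][N:4](CC#N)[CH2:7]1`. Reading the drawing: N4 carries the cyanomethyl group, N8 sits in the middle of the azide, N6 is its free end. C1 carries the methoxy group and C7 is the methylene end of the alkene. N4-C7 forms and N6-C1 forms, so a five-membered ring closes in the product.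

Now the reasoning behind the guesses. The forecaster reasoned that the cyanomethyl group makes the azide somewhat poor in electrons, and that the methoxy oxygen pushes electron density onto C7. It reasoned that the alkene would donate into the azide mainly at N4, mistaking that atom for the electrophilic end, which in an azide is the terminal nitrogen, here N6. On the forecaster's premise, N4-C7 should be the tighter contact at the saddle point, and N6-C1 was expected to stay clearly more stretched. On the barrier, the forecaster argued that bending the azide and loosening the double bond would cost energy, and that the matching of the two partners would bring this cost down again. The forecaster judged that long forming bonds and a release of energy on ring closure would place the saddle point before the midpoint.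

On to the calculation, geometry to begin with. The optimised saddle point, where the reacting atoms form a ring of five atoms, has an N4-C7 distance of 2.13 Å at the transition state. For this contact, the forecast of 2.15 Å for N4-C7 came out 0.02 Å too long, which counts as a hit. The other new contact shows an N6-C1 distance of 2.22 Å. The forecast of 2.45 Å for N6-C1 came out 0.23 Å too long. For reference, the finished ring has an N4-C7 distance of 1.46 Å at the product end of the path and an N6-C1 distance of 1.49 Å.

Next question: how far have the bonds come? A convention to note down: charges are IAO charges and bond orders are Wiberg bond orders in the IAO basis, at B3LYP-D3(BJ)/def2-SVP. By that count, N4-C7 stands at 35% of its change in bond order at the transition state, and N6-C1 stands at 33% of its change in bond order. Averaged, the two forming bonds have made 34% of their change in bond order on average. Regarding where the saddle point lies along the path, the blind forecast that the transition state would be early holds: the saddle point is early.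

What does it cost to reach this geometry? Convention for the energies: the level is ωB97M-V/def2-TZVP//B3LYP-D3(BJ)/def2-SVP in the gas phase and the energies are given in enthalpy, unless something else is named; a barrier is counted from the complex of the two partners. Splitting the climb into parts, the 23.0 kcal/mol of electronic energy to distort partner A, the 9.0 kcal/mol of electronic energy to distort partner B and the electronic interaction energy of -16.1 kcal/mol between them add up to the barrier of 15.9 kcal/mol in electronic energy above the separated molecules at B3LYP-D3(BJ)/def2-SVP in the gas phase. Across the whole step the calculation gives a reaction energy in enthalpy between the minima at the two ends of the path at ωB97M-V/def2-TZVP//B3LYP-D3(BJ)/def2-SVP in the gas phase that comes to -25.1 kcal/mol. The climb itself comes out as a barrier of 26.1 kcal/mol in enthalpy above the complex of the two partners at ωB97M-V/def2-TZVP//B3LYP-D3(BJ)/def2-SVP in the gas phase. As to that height, the blind forecast of 18.0 kcal/mol for the barrier in enthalpy above the complex of the two partners at ωB97M-V/def2-TZVP//B3LYP-D3(BJ)/def2-SVP in the gas phase came out 8.1 kcal/mol too low.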